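`Br[C:7]([CH:2]=[CH2:9])=[CH2:6].O=[N+]([O-])c1ccc(C[CH:4]=[O:5])cc1`

Start with the ring of six atoms: C4, C9, C2, C7, C6 and O5, closing up in `Br[C:7]([CH:2]=[CH2:9])=[CH2:6].O=[N+]([O-])c1ccc(C[CH:4]=[O:5])cc1>>O=[N+]([O-])c1ccc(C[C@@H:4]2[CH2:9][CH:2]=[C:7](Br)[CH2:6][O:5]2)cc1`. The step drawn here, read from left to right, is a hetero-Diels-Alder reaction of a diene with a heterodienophile. Partner A is `[CH2:9]=[CH:2][C:7](=[CH2:6])Br`, which bears C2, C6, C7 and C9, and partner B is `[O:5]=[CH:4]Cc1ccc([N+](=O)[O-])cc1`, which bears C4 and O5.

Reading the drawing, C9-C4 and C6-O5 are the two new bonds. C2-C7 rises to a double bond. C9-C2, C7-C6 and C4-O5 each drop to a single bond. Now the groups around the ring: bromine sits on C7, and C4 carries a hydrogen plus a methylene that leads to a benzene ring with a nitro group para to it. C9 and C6 are methylene ends, and C2 has one hydrogen. The product ring holds O5 between C4 and C6, with the double bond between C2 and C7 and bromine still on C7.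

Questions to work through: how long are C9-C4 and C6-O5 at the saddle point? Which of them has come further? Where between reactant and product does the structure lie? Which partner gives electrons, and what does each pay to bend into shape? How high is the barrier, and where does the step end?

The endo transition state has a single imaginary frequency of 559i cm-1. Its geometry shows C9-C4 at 2.04 Å and C6-O5 at 2.04 Å at the transition state. The path ends with C9-C4 measuring 1.54 Å at the product end of the path and C6-O5 measuring 1.42 Å.

Bond orders are Wiberg bond orders in the IAO basis and charges are IAO charges, at B3LYP-D3(BJ)/def2-SVP. The bond order of C9-C4 at the transition state, 0.47, is larger than that of C6-O5, 0.35. C9-C4 has covered 48% of the way to its product bond order at the transition state, and C6-O5 has covered 36% of the way to its product bond order. On average the two forming bonds stand at 42% of their change in bond order. For the pair, the calculation has a synchronicity of 0.86 at the transition state.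

Now the bonds already present. Partner A shows a C2-C7 bond order of 1.39 at the transition state, a C9-C2 bond order of 1.41 and a C7-C6 bond order of 1.46, and partner B shows a C4-O5 bond order of 1.44. The transition state is central. Does the path stop anywhere between its ends? Along the path the bonds change in one stage.

Next, the electrons. Partner A has given up 0.20 e of charge at the transition state, and partner B has taken up 0.20 e of charge at the transition state. In the frontier orbitals, the gap from the HOMO of partner A to the LUMO of partner B at B3LYP-D3(BJ)/def2-SVP, 4.2 eV, is smaller than the gap from the HOMO of partner B to the LUMO of partner A at B3LYP-D3(BJ)/def2-SVP, 6.2 eV.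

On to the energies: what follows is enthalpy at ωB97M-V/def2-TZVP on geometries from B3LYP-D3(BJ)/def2-SVP in the gas phase, with each barrier counted from the separated molecules, wherever nothing else is named. The climb comes out as a barrier of 25.1 kcal/mol at ωB97M-V/def2-TZVP//B3LYP-D3(BJ)/def2-SVP in the gas phase, in enthalpy, above the separated molecules.

What does bending cost each partner? The 26.9 kcal/mol of electronic energy to distort partner A, the 14.8 kcal/mol of electronic energy to distort partner B and the electronic interaction energy of -24.9 kcal/mol between them add up to the barrier of 16.8 kcal/mol in electronic energy above the separated molecules at B3LYP-D3(BJ)/def2-SVP in the gas phase.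

Where does the step end? The calculation closes it with a -26.0 kcal/mol reaction energy at ωB97M-V/def2-TZVP//B3LYP-D3(BJ)/def2-SVP in the gas phase, in enthalpy, between the separate, relaxed molecules of the two sides.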